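Let us start at the reactant end of the path, where every bond stands as drawn in the two reactants. On the board we have `CC(=O)[CH:8]=[N+:9]=[N-:7].CC[CH:6]=[C:3](C)C>>CC[C@H:6]1[N:7]=[N:9][C@H:8](C(C)=O)[C:3]1(C)C`. The step drawn here, read from left to right, is a 1,3-dipolar cycloaddition of a diazo compound to an alkene.

We read the left side slowly. In the diazo compound the chain of atoms runs C8, N9, N7: C8 carries a hydrogen and an acetyl group and is double-bonded to N9, and N9 is double-bonded to N7. In the alkene, C6 carries a hydrogen and an ethyl group, C3 carries two methyl groups, and a double bond joins the two.

Now the right side. C8 is joined to C3 and N7 is joined to C6, so a ring closes through C3, C6, N7, N9 and C8, and it has five atoms. Two bonds form: C8-C3 and N7-C6. C3-C6 drops to a single bond, and C8-N9 drops to a single bond.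

Two conventions go in the corner of the board. The bond orders are of Wiberg's kind, in the IAO basis. For the energies, the level is B3LYP-D3(BJ)/def2-SVP in the gas phase, the energies are given in electronic energy and a barrier is counted from the complex of the two partners, unless something else is named.

Take C8 and C3, and with them N7 and C6, the two pairs of atoms that end up bonded in the ring. Once 25% of the stretch of the path in which the bonds change lies behind, the electronic energy at B3LYP-D3(BJ)/def2-SVP in the gas phase has come to 22.7 kcal/mol above the complex of the two partners; C8-C3 measures 2.45 Å (bond order 0.17), N7-C6 measures 2.29 Å (0.19).

Where along this stretch does the transition state lie? The transition state comes at 41% of the stretch of the path in which the bonds change.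

How high is the climb to it? The calculation has a barrier of 25.2 kcal/mol above the complex of the two partners, in electronic energy at B3LYP-D3(BJ)/def2-SVP in the gas phase. Next to it on the board we write a barrier of 27.7 kcal/mol above the complex of the two partners, in electronic energy at ωB97M-V/def2-TZVP//B3LYP-D3(BJ)/def2-SVP in the gas phase.

How far have the bond changes come at that saddle point? Judged by how far the bond changes have come at the transition state, 37% on average (under 40% early, over 60% late), the transition state is early; the per cent of the stretch says where it lies on the way, which is another measure.

And the two new bonds, C8-C3 and N7-C6: do they change together, or one after the other? Along the path N7-C6 and C8-C3 change together.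

Which of the two stands further along at the transition state? N7-C6 and C8-C3 are about equally far along at the transition state. The path runs in one stage.

Now we go back to the same two pairs of atoms, C8 with C3 and N7 with C6, on the other side of the saddle point. Once 96% of the stretch of the path in which the bonds change lies behind, the electronic energy at B3LYP-D3(BJ)/def2-SVP in the gas phase has come to 5.9 kcal/mol below the complex of the two partners; C8-C3 measures 1.68 Å (bond order 0.89), N7-C6 measures 1.64 Å (0.89). From the point at 96% of that stretch the energy has 9.5 kcal/mol yet to fall to the minimum at the product end of the path. For the step as a whole we write down a -15.4 kcal/mol reaction energy between the minima at the two ends of the path, in electronic energy at B3LYP-D3(BJ)/def2-SVP in the gas phase. On the same geometries the more reliable ωB97M-V/def2-TZVP gives this step a reaction energy of -24.5 kcal/mol.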